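How does this diazo compound add to an alkyne with two different ends, and which way round does it go?

Start with the drawings. The diazo partner is `CC[C:3](C)=[N+:9]=[N-:4]`. Its carbon C3 carries an ethyl group and a methyl group, and it is bonded to N9, which is in turn bonded to the terminal N4. The alkyne is `COC(OC)[C:1]#[CH:5]`. Its two carbons differ: C1 carries the dimethyl acetal group, while C5 carries a hydrogen. Both ends of the chain C3, N9, N4 must find an alkyne carbon, and there are two ways to pair them.

In one pairing, C3-C5 and N4-C1 form: `CC[C:3](C)=[N+:9]=[N-:4].COC(OC)[C:1]#[CH:5]>>CC[C@:3]1(C)[N:9]=[N:4][C:1](C(OC)OC)=[CH:5]1`. The carbon with the acetal group ends up bonded to nitrogen, and this path goes by the name substituted carbon at nitrogen. In the other pairing, C3-C1 and N4-C5 form: `CC[C:3](C)=[N+:9]=[N-:4].COC(OC)[C:1]#[CH:5]>>CC[C@@:3]1(C)[N:9]=[N:4][CH:5]=[C:1]1C(OC)OC`. There the carbon with the acetal group ends up bonded to C3, and this path goes by the name substituted carbon at carbon. Each product is a ring of five atoms with N9 and N4 side by side, and C3 keeps both of its alkyl groups.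

From the structures one would expect C3 to act as the nucleophilic end of the diazo unit. The forecaster reasoned that the acetal group would pull on the triple bond and leave C5 the more electron-poor alkyne carbon. The forecaster argued that C3 with its two alkyl groups would bond best to the bare C5. It thought that C3 meeting C1 would bring two heavily substituted centres close together. The forecaster expected that the substituted carbon at nitrogen path would have the lower barrier.

The level is ωB97M-V/def2-TZVP//B3LYP-D3(BJ)/def2-SVP in the gas phase, the energies are given in electronic energy and a barrier is counted from the separated molecules, unless something else is named. On the barriers themselves, the blind forecast that the substituted carbon at nitrogen path would have the lower barrier does not hold: the barrier in electronic energy above the separated molecules at ωB97M-V/def2-TZVP//B3LYP-D3(BJ)/def2-SVP in the gas phase on the substituted carbon at carbon path, 9.4 kcal/mol, and that on the substituted carbon at nitrogen path, 9.3 kcal/mol, are about the same. Set side by side, the barrier in electronic energy above the separated molecules at ωB97M-V/def2-TZVP//B3LYP-D3(BJ)/def2-SVP in the gas phase of the substituted carbon at nitrogen path and that of the substituted carbon at carbon path lie 0.1 kcal/mol apart, which counts as about the same. The substituted carbon at nitrogen path and the substituted carbon at carbon path lie too close to name a winner.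

Now follow each path to its transition state, where the reacting atoms form a ring of five atoms. One saddle point shows 2.23 Å for C3-C5 and 2.37 Å for N4-C1 at the transition state of the substituted carbon at nitrogen path. Its partner shows 2.34 Å for C3-C1 and 2.30 Å for N4-C5 at the transition state of the substituted carbon at carbon path.

The next question needs a convention: the bond orders are of Wiberg's kind, in the IAO basis, at B3LYP-D3(BJ)/def2-SVP. On that scale, the mean share of their change in bond order that the two forming bonds have made at the transition state of the substituted carbon at carbon path, 24%, and that at the transition state of the substituted carbon at nitrogen path, 25%, are about the same. The transition state is early in both paths.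

How evenly the two new bonds move comes next, and the synchronicity at the transition state of the substituted carbon at nitrogen path, 0.83, is smaller than that at the transition state of the substituted carbon at carbon path, 0.94. At the transition state of the substituted carbon at carbon path, C3-C1 and N4-C5 are about equally far along.

At the product end of each path, the reaction energy in electronic energy between the separate, relaxed molecules of the two sides at ωB97M-V/def2-TZVP//B3LYP-D3(BJ)/def2-SVP in the gas phase on the substituted carbon at carbon path, -63.5 kcal/mol, is lower than that on the substituted carbon at nitrogen path, -62.1 kcal/mol. One more pair of barriers remains, and the barrier in electronic energy above the separated molecules at B3LYP-D3(BJ)/def2-SVP in the gas phase on the substituted carbon at carbon path, 5.3 kcal/mol, and that on the substituted carbon at nitrogen path, 6.2 kcal/mol, are about the same.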